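`O=C1C[C:2](=O)[O:4][CH2:6]1`

Let us list the bonds before anything else. C2-H6 forms, C6-H6 breaks and C2-O4 breaks, while C6-O4 rises to a double bond. The reactant `O=C1C[C:2](=O)[O:4][CH2:6]1` is a five-membered ring in which O4 joins the ester carbon C2 to the methylene carbon C6, and C6 sits next to the ketone carbon. The product `O=C(C[CH:2]=O)[CH:6]=[O:4]` is an open chain. C2 ends up as an aldehyde carbon that carries the former H6, and C6 ends up as an aldehyde carbon with O4 as its oxygen, still next to the ketone. We write the whole step as `O=C1C[C:2](=O)[O:4][CH2:6]1>>O=C(C[CH:2]=O)[CH:6]=[O:4]`.

What does H6 have to do? It leaves C6 and arrives at C2, and these two carbons are linked through O4. At the saddle point the reacting atoms H6, C2, O4 and C6 therefore make a ring of four atoms.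

The saddle point and the minima on both sides of it are optimised at B3LYP-D3(BJ)/def2-SVP, and the other levels are single points on those geometries. So we have questions for the board. How high is the barrier of this hydrogen shift with ring opening? How does that number differ when we take this same saddle point to another level?

We fix our convention here: energies are given in electronic energy at B3LYP-D3(BJ)/def2-SVP in the gas phase, unless something else is named, and a barrier is counted from the minimum at the reactant end of the path.

We take the shifts next, one level at a time. With the basis set kept as it is, in electronic energy in the gas phase, the change from B3LYP-D3(BJ)/def2-SVP to B3LYP/def2-SVP//B3LYP-D3(BJ)/def2-SVP moves the barrier, counted from the minimum at the reactant end of the path, by 0.6 kcal/mol, which counts as about the same. For the remaining level, in electronic energy in the gas phase, the change from B3LYP-D3(BJ)/def2-SVP to M06-2X/def2-TZVP//B3LYP-D3(BJ)/def2-SVP raises the barrier, counted from the minimum at the reactant end of the path, by 5.3 kcal/mol.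

Now the barriers themselves, in that order of levels: the barrier in electronic energy above the minimum at the reactant end of the path in the gas phase, always with the saddle point and the minima on both sides as optimised at B3LYP-D3(BJ)/def2-SVP, comes to 84.4 kcal/mol at B3LYP-D3(BJ)/def2-SVP, 85.0 kcal/mol at B3LYP/def2-SVP and 89.6 kcal/mol at M06-2X/def2-TZVP.

The other open question is where the open-chain product lies against the lactone. At the geometry's own level the calculation finds a 26.6 kcal/mol reaction energy in electronic energy between the minima at the two ends of the path at B3LYP-D3(BJ)/def2-SVP in the gas phase. The next level yields a 26.7 kcal/mol reaction energy in electronic energy between the minima at the two ends of the path at B3LYP/def2-SVP//B3LYP-D3(BJ)/def2-SVP in the gas phase. For the remaining level we write a 29.2 kcal/mol reaction energy in electronic energy between the minima at the two ends of the path at M06-2X/def2-TZVP//B3LYP-D3(BJ)/def2-SVP in the gas phase.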